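The bonds we have to account for stand in this drawing: `CC(C)(C)/[CH:6]=[N+:4](/C)[O-:9].CO[C:3]#[CH:2]>>CO[C:3]1=[CH:2][C@@H:6](C(C)(C)C)[N:4](C)[O:9]1`. Reading it across, C6-C2 and O9-C3 are the two new bonds. Nothing breaks outright as drawn. C6-N4 drops to a single bond, and C2-C3 goes from a triple bond to a double bond.

Let us walk through the structures. In the left-hand molecule, C6 carries the tert-butyl group and one hydrogen, N4 carries a methyl group, and the formal charges sit on N4 and O9. The second molecule has a methoxy group on C3 and a hydrogen on C2. On the right, C3, C2, C6, N4 and O9 make a five-membered ring, and the formal charges are gone.

The step drawn here, read from left to right, is a 1,3-dipolar cycloaddition of a nitrone to an alkyne.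

The saddle point and the minima on both sides are optimised at B3LYP-D3(BJ)/def2-SVP in gas phase, and every other level we use is a single point on those structures. At the saddle point the reacting atoms form a ring of five atoms.

We now have several levels to set beside each other. How high is the barrier at each of them? How far does each one stand from the level of the geometry, and in which direction? How much energy does the step release at each level?

Unless the sentence names something else, read every energy as electronic energy at B3LYP-D3(BJ)/def2-SVP in the gas phase and every barrier as measured from the separated molecules. We take the shifts ahead of the barriers, going through the names one functional after another and one basis set after another.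

For the first single point, set against B3LYP-D3(BJ)/def2-SVP, B3LYP/6-31G(d)//B3LYP-D3(BJ)/def2-SVP raises the barrier, counted from the separated molecules, by 7.1 kcal/mol; both barriers are in electronic energy in the gas phase. For the second, with the basis set of the geometry back in place, set against B3LYP-D3(BJ)/def2-SVP, B3LYP/def2-SVP//B3LYP-D3(BJ)/def2-SVP raises the barrier, counted from the separated molecules, by 8.1 kcal/mol; both barriers are in electronic energy in the gas phase. Turning to the other functional, set against B3LYP-D3(BJ)/def2-SVP, PBE0-D3(BJ)/def2-SVP//B3LYP-D3(BJ)/def2-SVP moves the barrier, counted from the separated molecules, by 0.5 kcal/mol: the two values count as about the same; both barriers are in electronic energy in the gas phase. Then, on that same functional with the next basis set, set against B3LYP-D3(BJ)/def2-SVP, PBE0-D3(BJ)/def2-TZVP//B3LYP-D3(BJ)/def2-SVP raises the barrier, counted from the separated molecules, by 3.7 kcal/mol; both barriers are in electronic energy in the gas phase.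

With the shifts on the board, we write down the barriers themselves, in the same order of levels.

Keeping the structures of the saddle point and of the minima on both sides as B3LYP-D3(BJ)/def2-SVP gave them, the barrier in electronic energy above the separated molecules in the gas phase is 8.4 kcal/mol at B3LYP-D3(BJ)/def2-SVP, 15.5 kcal/mol at B3LYP/6-31G(d), 16.5 kcal/mol at B3LYP/def2-SVP, 7.9 kcal/mol at PBE0-D3(BJ)/def2-SVP and 12.1 kcal/mol at PBE0-D3(BJ)/def2-TZVP.

Now we turn to the product side of the step. The calculation ends the step with a reaction energy that comes to -61.0 kcal/mol in electronic energy between the separate, relaxed molecules of the two sides at B3LYP-D3(BJ)/def2-SVP in the gas phase. In the same order as before, the next entry is a reaction energy that comes to -55.7 kcal/mol in electronic energy between the separate, relaxed molecules of the two sides at B3LYP/6-31G(d)//B3LYP-D3(BJ)/def2-SVP in the gas phase. Then comes a reaction energy that comes to -53.5 kcal/mol in electronic energy between the separate, relaxed molecules of the two sides at B3LYP/def2-SVP//B3LYP-D3(BJ)/def2-SVP in the gas phase. Next on the board stands a reaction energy that comes to -68.8 kcal/mol in electronic energy between the separate, relaxed molecules of the two sides at PBE0-D3(BJ)/def2-SVP//B3LYP-D3(BJ)/def2-SVP in the gas phase. The last entry we write is a reaction energy that comes to -63.6 kcal/mol in electronic energy between the separate, relaxed molecules of the two sides at PBE0-D3(BJ)/def2-TZVP//B3LYP-D3(BJ)/def2-SVP in the gas phase.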